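`C[Si](C)(C)[N:9]=[N+:1]=[N-:2].C[C:7](C)=[CH2:6]`

Start with the ring of five reacting atoms at the saddle point, N9, N1, N2, C6 and C7, and read each of them off the reaction as drawn: `C[Si](C)(C)[N:9]=[N+:1]=[N-:2].C[C:7](C)=[CH2:6]>>C[Si](C)(C)[N:9]1[N:1]=[N:2][CH2:6][C:7]1(C)C`. The step drawn here, read from left to right, is a 1,3-dipolar cycloaddition of an azide to an alkene.

What are the two molecules? On the left stands trimethylsilyl azide, `C[Si](C)(C)[N:9]=[N+:1]=[N-:2]`, a chain of three nitrogens with silicon on one end. N9 carries the trimethylsilyl group, N1 is the middle atom with the formal plus charge, and N2 is the outer atom with the formal minus charge and no substituent. Beside it stands isobutene, `[CH2:6]=[C:7](C)C`, whose double bond joins C7 to C6. What does each of these two carbons bear? C7 carries two methyl groups and no hydrogen, and C6 is a methylene end with two hydrogens.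

Which bonds form? Two, both between the two molecules: N9-C7 forms and N2-C6 forms. Now look at where that places the groups. The nitrogen with the silicon on it is joined to the carbon with the two methyl groups, and the two ends without substituents, N2 and C6, meet at the other new bond.

And which bonds change within each molecule? None of the drawn bonds breaks. C7-C6 drops to a single bond, and N9-N1 drops to a single bond. N1-N2 is drawn double on the left and double on the right.

Now read the product, `C[Si](C)(C)[N:9]1[N:1]=[N:2][CH2:6][C:7]1(C)C`. It is a triazoline, a five-membered ring with its atoms in the order N9, N1, N2, C6, C7. N9 still carries the trimethylsilyl group and has ring bonds to N1 and C7. C7 is a ring carbon with both methyl groups and no hydrogen, bonded to N9 and C6. C6 is the methylene of the ring, bonded to C7 and N2. N1 and N2 carry no substituent and share the double bond of the ring, and the product is drawn with no formal charges.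

A bond's progress is the share made of its change in Wiberg bond order from end to end of the path; the energies, electronic, in the gas phase, at B3LYP-D3(BJ)/def2-SVP, count from the complex of the two partners. 24.3 kcal/mol up to the saddle point, -14.1 kcal/mol from end to end of the path. At the saddle point N9-C7 measures 2.17 Å (bond order 0.32) and N2-C6 measures 2.07 Å (bond order 0.42). 38%: so far, on the mean, the two forming bonds have come at the saddle point; over 434 steps of the class, computed alike, the median is 35%, and the middle eight tenths run from 26% to 39%: this step lies at the upper edge of that span, within a point of its end. Halved at the median of their reaction energies, -21.0 kcal/mol, these steps show a median of 34% at the saddle points of the more downhill half and of 37% in the other half: in this class the bonds have come less far at the saddle points of the more downhill steps; this step is of the less downhill half. Its class beside two others computed alike, in the order of their median reaction energies; each gives that median and the median of how far the bonds have come at the saddle points: a 1,3-dipolar cycloaddition of a diazo compound to an alkyne, 233 steps: -44.0 kcal/mol, 27%; this step's class, 434 steps: -21.0 kcal/mol, 35%; a [2+2] cycloreversion of a beta-lactone to a ketene and a carbonyl compound, 143 steps: +25.4 kcal/mol, 62%. In this step's class the bonds have come within 9 points of the class's median in eight of ten or more of the steps: so much to allow for on a next step of the class; less far the more downhill that next step is.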